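The forecaster's first thought on seeing the two structures would be this: a sulfide meets a peracid, and an oxygen atom should pass from one to the other. Let us put the molecules on the board before we follow that thought. We write `CC(C)(C)[S:8]C.C[C:7](=[O:1])[O:3][OH:5]>>CC(C)(C)[S@@:8](C)=[O:5].C[C:7]([OH:1])=[O:3]` for the whole step, and partner A is `C[S:8]C(C)(C)C`, which bears S8, and partner B is `C[C:7](=[O:1])[O:3][OH:5]`, which bears O1, O3, O5, C7 and H5. From the drawing alone we can read what has to happen. S8 carries a methyl group and a tert-butyl group. O5 is the outer oxygen of the peroxide unit and bears H5. The bond S8-O5 forms, and O5-O3 breaks. H5 leaves O5, that is, O5-H5 breaks, and H5-O1 forms at the carbonyl oxygen. What remains of the second molecule is acetic acid, `CC(=O)O`, beside the sulfoxide `C[S@@](=O)C(C)(C)C`.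

Now the forecaster's reasoning, kept short. The forecaster reasoned that two alkyl groups on sulfur should give it a high-lying lone pair and make it a strong nucleophile. It reasoned that the electronic part of the barrier should therefore be small. The forecaster argued that two molecules joining into one ordered cyclic arrangement should pay an entropic price on top of that, and that the free energy barrier would reflect both parts. For the geometry, the forecaster thought that so strong a nucleophile should reach the saddle point while sulfur and oxygen are still well apart. It expected the proton to sit essentially on O5 at that point, with a long separation from O1. The forecaster concluded that the oxygen-oxygen bond would be only partly stretched, and that the transition state should therefore lie early.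

We turn to the calculation, and we begin with geometry. Where does sulfur stand relative to the oxygen it takes? The optimised saddle point has an S8-O5 distance of 2.20 Å at the transition state, against an S8-O5 distance of 1.54 Å at the product end of the path. On this contact, the blind forecast of 2.10 Å for S8-O5 at the transition state was 0.10 Å too short, which counts as a hit. The next question on the board is the proton. We find an H5-O1 distance of 1.70 Å, and O5-H5 at the transition state, 1.00 Å, is shorter than H5-O1, 1.70 Å. The blind forecast of 1.60 Å for H5-O1 at the transition state was 0.10 Å too short, which counts as a hit. The peroxide bond itself goes from an O5-O3 distance of 1.43 Å at the reactant end of the path to an O5-O3 distance of 1.80 Å at the transition state.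

What moves at the top of the barrier? The saddle point has a single imaginary frequency of 304i cm-1. Within that mode, S8-O5 makes up 50% of the stretching of the four forming and breaking bonds in the imaginary mode, and O5-O3 makes up 46% of the stretching of the four forming and breaking bonds in the imaginary mode. For the proton, O5-H5 makes up 0% of the stretching of the four forming and breaking bonds in the imaginary mode.

Now we need an energy, and with it a convention: energies are given in free energy (harmonic, 1 atm) at ωB97M-V/def2-TZVP//B3LYP-D3(BJ)/def2-SVP in the gas phase, unless something else is named, and a barrier is counted from the separated molecules. With that fixed, the climb comes out as a barrier of 25.3 kcal/mol in free energy (harmonic, 1 atm) above the separated molecules at ωB97M-V/def2-TZVP//B3LYP-D3(BJ)/def2-SVP in the gas phase. Regarding that height, the blind forecast of 24.0 kcal/mol for the barrier in free energy (harmonic, 1 atm) above the separated molecules at ωB97M-V/def2-TZVP//B3LYP-D3(BJ)/def2-SVP in the gas phase was 1.3 kcal/mol too low, which counts as a hit. On the far side, the computed balance is a reaction energy of -44.4 kcal/mol in free energy (harmonic, 1 atm) between the separate, relaxed molecules of the two sides at ωB97M-V/def2-TZVP//B3LYP-D3(BJ)/def2-SVP in the gas phase.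

What is left is how far each bond has come at the saddle point. One note on the quantities we use for that: charges are IAO charges and bond orders are Wiberg bond orders in the IAO basis, at B3LYP-D3(BJ)/def2-SVP. Bond by bond, S8-O5 has covered 34% of the way to its product bond order at the transition state, and O5-O3 has covered 45% of the way to its product bond order. On the proton's side, H5-O1 has covered 18% of the way to its product bond order, while O5-H5 has covered 2% of the way to its product bond order. Over all of them, on average the four forming and breaking bonds stand at 24% of their change in bond order. As to where that puts the saddle point on the path, the blind forecast that the transition state would be early holds: this is an early transition state.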